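Take the structures as drawn before asking anything of them: `N#CC[N:7]=[N+:4]=[N-:3].CC(C)O[CH:8]=[C:5](C)C>>CC(C)O[C@H:8]1[N:7](CC#N)[N:4]=[N:3][C:5]1(C)C`. On the left, N7 is the azide nitrogen that carries a methylene, and that methylene bears the cyano group. N3 is the terminal nitrogen of the azide and carries nothing further, with N4 between the two. In the other molecule, C8 carries the isopropoxy group through its oxygen, along with one hydrogen, and C5 carries two methyl groups. On the right, N7-C8 and N3-C5 are new bonds, C8-C5 and N4-N7 each drop to a single bond, and a five-membered ring runs through C8, N7, N4, N3 and C5. The step drawn here, read from left to right, is a 1,3-dipolar cycloaddition of an azide to an alkene.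

What could be said of the barrier from this alone? The forecaster reasoned that the oxygen on C8 would push electron density onto C5. It thought that the cyano group would make the azide more electrophilic through the methylene on N7. That match should lower the barrier. The two methyl groups on C5 and the isopropoxy group on C8 were expected to take back part of that gain as the azide came in. And the energy of the reaction? The forecaster reasoned that two pi bonds would be traded for two sigma bonds, and it expected a clearly downhill step. The quaternary carbon at C5 and the azide's lost stabilization should temper that slightly.

Before any value can be tested, one must know what is being counted. The level is ωB97M-V/def2-TZVP//B3LYP-D3(BJ)/def2-SVP in the gas phase, the energies are given in electronic energy and a barrier is counted from the separated molecules, unless something else is named. The saddle point of the calculation stands at a barrier that comes to 14.8 kcal/mol above the separated molecules, in electronic energy at ωB97M-V/def2-TZVP//B3LYP-D3(BJ)/def2-SVP in the gas phase. The blind forecast of 17.0 kcal/mol for the barrier in electronic energy above the separated molecules at ωB97M-V/def2-TZVP//B3LYP-D3(BJ)/def2-SVP in the gas phase came out 2.2 kcal/mol too high.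

Is that the only number this saddle point has? Zero-point energy is the vibrational energy that a molecule keeps even at the lowest level of its vibrations. Once it is included, the calculation arrives at a barrier that comes to 16.0 kcal/mol above the separated molecules, in electronic energy with zero-point energy at ωB97M-V/def2-TZVP//B3LYP-D3(BJ)/def2-SVP in the gas phase. What does enthalpy do to the count? Enthalpy brings a barrier that comes to 15.4 kcal/mol above the separated molecules, in enthalpy at ωB97M-V/def2-TZVP//B3LYP-D3(BJ)/def2-SVP in the gas phase. For free energy the answer is a barrier that comes to 29.7 kcal/mol above the separated molecules, in free energy (harmonic, 1 atm) at ωB97M-V/def2-TZVP//B3LYP-D3(BJ)/def2-SVP in the gas phase. Can the handling of the low modes be left aside? Treating them after Grimme yields a barrier that comes to 30.1 kcal/mol above the separated molecules, in free energy (low modes after Grimme, 1 atm) at ωB97M-V/def2-TZVP//B3LYP-D3(BJ)/def2-SVP in the gas phase. And the standard state? A change of standard state yields a barrier that comes to 27.8 kcal/mol above the separated molecules, in free energy (harmonic, 1 M) at ωB97M-V/def2-TZVP//B3LYP-D3(BJ)/def2-SVP in the gas phase. The same change under the Grimme treatment yields a barrier that comes to 28.2 kcal/mol above the separated molecules, in free energy (low modes after Grimme, 1 M) at ωB97M-V/def2-TZVP//B3LYP-D3(BJ)/def2-SVP in the gas phase.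

Every one of these is counted from the separated molecules, and that too is a choice. What if the two partners are first taken as a complex? From that zero the calculation has a barrier that comes to 23.0 kcal/mol above the complex of the two partners, in electronic energy at ωB97M-V/def2-TZVP//B3LYP-D3(BJ)/def2-SVP in the gas phase. The same zero carries a barrier that comes to 25.2 kcal/mol above the complex of the two partners, in free energy (harmonic, 1 atm) at ωB97M-V/def2-TZVP//B3LYP-D3(BJ)/def2-SVP in the gas phase.

Where does the step lead, once the ring is closed? The path ends with a reaction energy of -28.5 kcal/mol between the minima at the two ends of the path, in electronic energy at ωB97M-V/def2-TZVP//B3LYP-D3(BJ)/def2-SVP in the gas phase. The same ends show a reaction energy of -22.4 kcal/mol between the minima at the two ends of the path, in electronic energy at B3LYP-D3(BJ)/def2-SVP in the gas phase. The two sides show a reaction energy of -38.4 kcal/mol between the separate, relaxed molecules of the two sides, in electronic energy at ωB97M-V/def2-TZVP//B3LYP-D3(BJ)/def2-SVP in the gas phase. The blind forecast of -30.0 kcal/mol for the reaction energy in electronic energy between the separate, relaxed molecules of the two sides at ωB97M-V/def2-TZVP//B3LYP-D3(BJ)/def2-SVP in the gas phase came out 8.4 kcal/mol too high.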